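How do `C=C/C=C/F` and `C=CC(=O)C(C)C` join up when four paths are open to them, and what barrier does each path have?

Let's begin with the bonds that have to be made and broken. Two new carbon-carbon bonds are needed, and the two ends of each molecule can be paired in two ways. One pairing is drawn here: `F/[CH:6]=[CH:2]/[CH:9]=[CH2:4].CC(C)C(=O)[CH:3]=[CH2:8]>>CC(C)C(=O)[C@@H:3]1[C@H:6](F)[CH:2]=[CH:9][CH2:4][CH2:8]1`. In it, C4-C8 and C6-C3 form. C2-C6, C4-C9 and C8-C3 each drop to a single bond, and C9-C2 rises to a double bond. C6 carries the fluorine and C3 carries the carbonyl group, and this pairing joins those two carbons directly. That pairing goes by the name ortho.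

The other pairing is `F/[CH:6]=[CH:2]/[CH:9]=[CH2:4].CC(C)C(=O)[CH:3]=[CH2:8]>>CC(C)C(=O)[C@@H:3]1[CH2:4][CH:9]=[CH:2][C@H:6](F)[CH2:8]1`. Here C4-C3 and C6-C8 form. C2-C6, C4-C9 and C3-C8 again drop to single bonds, and C9-C2 again rises to a double bond. This pairing goes by the name meta, and it places C6 and C3 apart in the new ring.

Each pairing then comes in two shapes, endo and exo, with the same bonds. The endo ortho path leads to `CC(C)C(=O)[C@H:3]1[CH2:8][CH2:4][CH:9]=[CH:2][C@H:6]1F` and the exo ortho path to `CC(C)C(=O)[C@@H:3]1[CH2:8][CH2:4][CH:9]=[CH:2][C@H:6]1F`, which differ in the configuration drawn at C3. The endo meta path leads to `CC(C)C(=O)[C@@H:3]1[CH2:4][CH:9]=[CH:2][C@H:6](F)[CH2:8]1` and the exo meta path to `CC(C)C(=O)[C@@H:3]1[CH2:4][CH:9]=[CH:2][C@@H:6](F)[CH2:8]1`, which differ in the configuration drawn at C6.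

So three questions are open. How far has each new bond come at each transition state? What barrier does each path have? Do any two paths stand apart?

On all four paths the reacting atoms form a ring of six atoms at the transition state. Before we follow them, a word on terms: by bond order is meant the Wiberg bond order in the IAO basis, by charge the IAO charge, at B3LYP-D3(BJ)/def2-SVP.

Take the endo ortho path. Looking at its two new bonds, C4-C8 has covered 45% of the way to its product bond order at the transition state of the endo ortho path, and C6-C3 has covered 21% of the way to its product bond order. For the energies, what follows is electronic energy at ωB97M-V/def2-TZVP on geometries from B3LYP-D3(BJ)/def2-SVP in the gas phase, with each barrier counted from the separated molecules, wherever nothing else is named. This path has a barrier on the endo ortho path of 14.5 kcal/mol in electronic energy above the separated molecules at ωB97M-V/def2-TZVP//B3LYP-D3(BJ)/def2-SVP in the gas phase.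

Now turn to the endo meta path, with its other pair of new bonds. There, C4-C3 has covered 26% of the way to its product bond order at the transition state of the endo meta path, and C6-C8 has covered 43% of the way to its product bond order. The calculation gives this path a barrier on the endo meta path of 15.4 kcal/mol in electronic energy above the separated molecules at ωB97M-V/def2-TZVP//B3LYP-D3(BJ)/def2-SVP in the gas phase.

The exo meta path forms the same two bonds. Here C4-C3 has covered 27% of the way to its product bond order at the transition state of the exo meta path, and C6-C8 has covered 43% of the way to its product bond order. This path shows a barrier on the exo meta path of 15.8 kcal/mol in electronic energy above the separated molecules at ωB97M-V/def2-TZVP//B3LYP-D3(BJ)/def2-SVP in the gas phase.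

That leaves the exo ortho path. On it, C4-C8 has covered 44% of the way to its product bond order at the transition state of the exo ortho path, and C6-C3 has covered 23% of the way to its product bond order. Its transition state comes with a barrier on the exo ortho path of 14.9 kcal/mol in electronic energy above the separated molecules at ωB97M-V/def2-TZVP//B3LYP-D3(BJ)/def2-SVP in the gas phase.

Now set the paths side by side, beginning with the two ortho shapes: the barrier in electronic energy above the separated molecules at ωB97M-V/def2-TZVP//B3LYP-D3(BJ)/def2-SVP in the gas phase of the endo ortho path and that of the exo ortho path lie 0.4 kcal/mol apart, which counts as about the same. On that pair, the endo ortho path and the exo ortho path lie too close to name a winner. Next, keep the endo shape and change the pairing: the barrier in electronic energy above the separated molecules at ωB97M-V/def2-TZVP//B3LYP-D3(BJ)/def2-SVP in the gas phase of the endo ortho path and that of the endo meta path lie 0.9 kcal/mol apart, which counts as about the same. Changing both the pairing and the shape, from the endo ortho path to the exo meta path the barrier in electronic energy above the separated molecules at ωB97M-V/def2-TZVP//B3LYP-D3(BJ)/def2-SVP in the gas phase goes up by 1.3 kcal/mol, from 14.5 kcal/mol to 15.8 kcal/mol. The whole series has a range of 1.3 kcal/mol between the lowest and the highest value of the barrier in electronic energy above the separated molecules at ωB97M-V/def2-TZVP//B3LYP-D3(BJ)/def2-SVP in the gas phase in the series.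

What about the two new bonds at each transition state? For the ortho paths, C4-C8 is further along than C6-C3 at the transition state of the endo ortho path, and at the transition state of the exo ortho path, C6-C3 is less advanced than C4-C8. For the meta paths, C6-C8 is further along than C4-C3 at the transition state of the endo meta path, and at the transition state of the exo meta path, C6-C8 is further along than C4-C3. And where along the way do these saddle points lie? In the calculation, the transition state is early in all four paths.

The products remain. The endo ortho path ends with a reaction energy of -47.7 kcal/mol in electronic energy between the separate, relaxed molecules of the two sides at ωB97M-V/def2-TZVP//B3LYP-D3(BJ)/def2-SVP in the gas phase on the endo ortho path. The endo meta path ends with a reaction energy of -48.0 kcal/mol in electronic energy between the separate, relaxed molecules of the two sides at ωB97M-V/def2-TZVP//B3LYP-D3(BJ)/def2-SVP in the gas phase on the endo meta path. The exo meta path ends with a reaction energy of -49.1 kcal/mol in electronic energy between the separate, relaxed molecules of the two sides at ωB97M-V/def2-TZVP//B3LYP-D3(BJ)/def2-SVP in the gas phase on the exo meta path. The exo ortho path ends with a reaction energy of -48.9 kcal/mol in electronic energy between the separate, relaxed molecules of the two sides at ωB97M-V/def2-TZVP//B3LYP-D3(BJ)/def2-SVP in the gas phase on the exo ortho path.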